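Two bonds have to break in `CC(=O)c1ccc(-[n:3]2[n:9][n:5][c:8](C)[n:6]2)cc1>>CC(=O)c1ccc([N-:3][N+:6]#[C:8]C)cc1.[N:9]#[N:5]`: C8-N5 and N3-N9. The step drawn here, read from left to right, is a loss of dinitrogen from a 2,5-disubstituted tetrazole to a nitrile imine. The reactant, `CC(=O)c1ccc(-[n:3]2[n:9][n:5][c:8](C)[n:6]2)cc1`, is a single molecule built from three parts: a tetrazole ring, a benzene ring and an acetyl group. The tetrazole is a five-membered ring of four nitrogen atoms and one carbon atom, and its atoms run N3, N9, N5, C8, N6 and back to N3. N3 carries the benzene ring, which bears the acetyl group at the para position. C8 carries a methyl group. N9, N5 and N6 carry no substituent. The two bonds that break flank the pair N9 and N5: C8-N5 joins this pair to the ring carbon, and N3-N9 joins it to the nitrogen that bears the benzene ring. Once both are broken, the ring is open and the pair departs as a separate molecule. No bond forms between atoms that are unbonded in the reactant. Two molecules stand on the right-hand side. One is dinitrogen, `[N:9]#[N:5]`, with N9-N5 drawn as a triple bond. The other is the open chain `C[C:8]#[N+:6][N-:3]c1ccc(C(C)=O)cc1`, in which C8-N6 is drawn as a triple bond, N6 bears a formal positive charge and N3 bears a formal negative charge. The methyl group on C8 and the acetyl-substituted benzene ring on N3 stand outside the bonds that change. The geometries come from B3LYP-D3(BJ)/def2-SVP; the barriers, electronic energies in the gas phase, count from the minimum at the reactant end of the path. The barrier of this step: 37.6 kcal/mol at B3LYP-D3(BJ)/def2-SVP; 45.4 kcal/mol at ωB97M-V/def2-TZVP; the move, +7.8 kcal/mol. Of its class 40 steps are computed alike: for them that move has a median of +7.5 kcal/mol, and eight of ten lie between +7.2 kcal/mol and +7.8 kcal/mol: this step lies at the upper edge of that span. Add the class's median to a barrier at B3LYP-D3(BJ)/def2-SVP: in eight of ten or more of these steps the sum lay within 0.3 kcal/mol of the barrier at ωB97M-V/def2-TZVP; on a next step of the class allow for as much. For this step too the sum came within the allowance: 45.1 kcal/mol, 0.3 kcal/mol from its barrier at ωB97M-V/def2-TZVP.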